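Five reacting atoms make the ring I watch in `COC(=O)C[N+:1](=[CH2:9])[O-:2].C1CC1[N:7]=[CH2:6]>>COC(=O)C[N:1]1[CH2:9][N:7](C2CC2)[CH2:6][O:2]1`. I walk round it. O2, N1 and C9 belong to the nitrone, and N7 and C6 belong to the imine. The ester group is tied to N1 through one carbon, and the cyclopropyl group stands on N7. Two bonds form: C9-N7 and O2-C6. C9-N1 drops to a single bond. N7-C6 drops to a single bond. The drawn product carries a five-membered ring.

As drawn, from left to right, this step is a 1,3-dipolar cycloaddition of a nitrone to an imine.

The transition state is endo. Before any number, I pin down what I am asking. How high is this saddle point? What number do I write down for each kind of energy, and which way does each change of kind move it? I keep the same saddle point and the same separated molecules throughout. Only the kind of energy changes from here on.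

I fix the convention now: the level is ωB97M-V/def2-TZVP//B3LYP-D3(BJ)/def2-SVP in the gas phase, the energies are given in electronic energy and a barrier is counted from the separated molecules, unless something else is named.

Starting from the bare electronic energy, I write down a barrier of 8.1 kcal/mol at ωB97M-V/def2-TZVP//B3LYP-D3(BJ)/def2-SVP in the gas phase, in electronic energy, above the separated molecules. Zero-point energy is the vibrational energy that a molecule keeps even in its lowest vibrational state. I bring that term in now. The climb stands at a barrier of 9.9 kcal/mol at ωB97M-V/def2-TZVP//B3LYP-D3(BJ)/def2-SVP in the gas phase, in electronic energy with zero-point energy, above the separated molecules. At B3LYP-D3(BJ)/def2-SVP in the gas phase, electronic energy with zero-point energy in place of electronic energy raises the barrier, counted from the separated molecules, by 1.8 kcal/mol.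

Enthalpy is my next stop. Here I have a barrier of 9.2 kcal/mol at ωB97M-V/def2-TZVP//B3LYP-D3(BJ)/def2-SVP in the gas phase, in enthalpy, above the separated molecules. I note the shift as well: at B3LYP-D3(BJ)/def2-SVP in the gas phase, enthalpy in place of electronic energy raises the barrier, counted from the separated molecules, by 1.1 kcal/mol.

With harmonic modes, I write down a barrier of 22.7 kcal/mol at ωB97M-V/def2-TZVP//B3LYP-D3(BJ)/def2-SVP in the gas phase, in free energy (harmonic, 1 atm), above the separated molecules. At B3LYP-D3(BJ)/def2-SVP in the gas phase, free energy (harmonic, 1 atm) in place of electronic energy raises the barrier, counted from the separated molecules, by 14.6 kcal/mol.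

Now I change the treatment of the low modes. The barrier becomes a barrier of 23.5 kcal/mol at ωB97M-V/def2-TZVP//B3LYP-D3(BJ)/def2-SVP in the gas phase, in free energy (low modes after Grimme, 1 atm), above the separated molecules. At B3LYP-D3(BJ)/def2-SVP in the gas phase, free energy (low modes after Grimme, 1 atm) in place of electronic energy raises the barrier, counted from the separated molecules, by 15.4 kcal/mol.

One choice remains, the standard state. I switch it and go back to harmonic modes, which brings me to a barrier of 20.8 kcal/mol at ωB97M-V/def2-TZVP//B3LYP-D3(BJ)/def2-SVP in the gas phase, in free energy (harmonic, 1 M), above the separated molecules. At B3LYP-D3(BJ)/def2-SVP in the gas phase, free energy (harmonic, 1 M) in place of electronic energy raises the barrier, counted from the separated molecules, by 12.7 kcal/mol.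

Keeping that standard state, I take the low-mode treatment again and arrive at a barrier of 21.6 kcal/mol at ωB97M-V/def2-TZVP//B3LYP-D3(BJ)/def2-SVP in the gas phase, in free energy (low modes after Grimme, 1 M), above the separated molecules. At B3LYP-D3(BJ)/def2-SVP in the gas phase, free energy (low modes after Grimme, 1 M) in place of electronic energy raises the barrier, counted from the separated molecules, by 13.5 kcal/mol.

Where does the step lead? The step shows a reaction energy of -17.2 kcal/mol at B3LYP-D3(BJ)/def2-SVP in the gas phase, in electronic energy, between the minima at the two ends of the path. The path ends with a reaction energy of -22.9 kcal/mol at ωB97M-V/def2-TZVP//B3LYP-D3(BJ)/def2-SVP in the gas phase, in electronic energy, between the minima at the two ends of the path.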